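Start with what sits at the reacting atoms in `C[C:2](C#N)=[N+:8]=[N-:4].C/[N:5]=[CH:3]/CC(F)(F)F>>C[C@@:2]1(C#N)[N:8]=[N:4][N:5](C)[C@H:3]1CC(F)(F)F`. The step drawn here, read from left to right, is a 1,3-dipolar cycloaddition of a diazo compound to an imine. On the diazo side, C2 carries a methyl group and a cyano group and is double-bonded to N8, which bears the formal plus charge; N8 is joined in turn to the terminal nitrogen N4, which bears the formal minus charge. On the imine side, N5 carries a methyl group, while C3 carries one hydrogen and a methylene group that ends in a trifluoromethyl group. Two bonds form: C2-C3 joins the diazo carbon to the imine carbon, and N4-N5 joins the terminal nitrogen to the imine nitrogen. C2-N8 drops to a single bond, and C3-N5 drops to a single bond. The product is a triazoline, a ring of five atoms running C2, N8, N4, N5, C3. The formal charges on N8 and N4 are absent from the product as drawn, and C2 and C3 are both stereocentres there. Barriers are told in electronic energy, at B3LYP-D3(BJ)/def2-SVP; as its zero a barrier has the separated molecules; every structure stays as optimised in the gas phase; a solvent model changes the energy alone. This step's barrier stands at 20.0 kcal/mol in a conductor-like polarizable continuum model of acetonitrile and at 19.1 kcal/mol in the SMD (solvation model based on density) continuum model of acetonitrile: the change of model shifts the barrier by -0.9 kcal/mol. Taking the 65 counted steps of the class together, the shifts centre on a median of -0.9 kcal/mol, with eight of ten inside -1.5 kcal/mol to -0.4 kcal/mol; this step, itself counted, lies within that span. For a further step that belongs to this class, the barrier in the conductor-like model of acetonitrile less 0.9 kcal/mol serves as the estimate of the one in the SMD model of acetonitrile, plus or minus 0.6 kcal/mol, the span's greatest distance from the median; the margin tells how well the one model's barrier can stand in for the other's, nothing on either model's accuracy; the margin of this class is larger than half of its median shift (0.6 kcal/mol against 0.9 kcal/mol): in eight of ten counted steps the barrier shifts the same way, by -1.5 kcal/mol at one end and -0.4 kcal/mol at the other. Put to this step, the rule gives 20.0 kcal/mol less 0.9 kcal/mol, or 19.1 kcal/mol: to the tenth the barrier computed in the SMD model of acetonitrile; with nothing taken off the gap would be 0.9 kcal/mol.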